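Read as drawn, the step `O=[N+]([O-])[C@@H]1C[C@H:9]2[N:3]=[N:4][C@@H:8]1[CH:6]=[N:2]2>>O=[N+]([O-])[C@@H]1C[CH:9]=[N:2][CH:6]=[CH:8]1.[N:4]#[N:3]` has a nitro group on the carbon next to C8, and that carbon also bears one hydrogen. C8 itself carries one hydrogen, and its three other neighbours are N4, C6 and the nitro-bearing carbon. C9 also carries one hydrogen, and its three other neighbours are N3, N2 and a methylene group, which links C9 to the nitro-bearing carbon. The nitro group therefore stands on a direct neighbour of C8, and one atom further from C9. C6 and N2 share the carbon-nitrogen double bond of the reactant; its carbon end, C6, is attached to C8, and its nitrogen end, N2, is attached to C9. The reactant `O=[N+]([O-])[C@@H]1C[C@H:9]2[N:3]=[N:4][C@@H:8]1[CH:6]=[N:2]2` has C8 and C9 as its bridgeheads and three bridges of two atoms each: N3 and N4, joined by a double bond; N2 and C6; and the methylene with the nitro-bearing carbon. Any two of these bridges, with the bridgeheads, make a six-membered ring.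

As drawn, from left to right, this step is a retro-Diels-Alder loss of dinitrogen from the bicyclic adduct of an azine and an alkene.

Two bonds break, C8-N4 and N3-C9, and these are the two links between the N3 and N4 bridge and the remaining skeleton. No bond forms between atoms that are apart in the reactant. N4-N3 rises to the triple bond of the departing dinitrogen, `N#N`. C8-C6 rises to a double bond. C9-N2 rises to a double bond. N2-C6 drops to a single bond. The organic product `O=[N+]([O-])[C@@H]1C[CH:9]=[N:2][CH:6]=[CH:8]1` is a six-membered ring with one nitrogen, N2, and its ring atoms are those of the two bridges left behind, with C8 and C9. The nitro-bearing carbon is attached to C8 and to the methylene on both sides of the arrow, and the methylene stays on C9. In the product, the nitro group stands on a carbon next to C8, now a member of a carbon-carbon double bond, and the methylene stands next to C9, now a member of a carbon-nitrogen double bond.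

Counted from the minimum at the reactant end of the path, the energies are electronic, at B3LYP-D3(BJ)/def2-SVP in the gas phase; how far a bond has come is measured by the share made of its change in Wiberg bond order from end to end of the path. The step has a barrier of 6.5 kcal/mol and a reaction energy of -35.1 kcal/mol. At the saddle point C8-N4 measures 1.86 Å (bond order 0.56) and N3-C9 measures 1.77 Å (bond order 0.61). There the two breaking bonds have come 37% of their way on the mean; in its class, 376 steps computed alike, the median is 39% and eight of ten lie between 36% and 42%: this step lies at the lower edge of that span, within a point of its end. Of these steps the half with a reaction energy of -35.3 kcal/mol or under has its saddle points at a median of 38%, the other half at 39%: within a point of each other: in this class the two halves do not part; this step is of the less downhill half. Three classes, computed alike and ordered by their median reaction energies, each with that median and, behind it, the median of how far the bonds have come at its saddle points: this step's class, 376 steps: -35.3 kcal/mol, 39%; a 1,3-dipolar cycloaddition of a nitrone to an imine, 72 steps: -11.8 kcal/mol, 44%; an azide-tetrazole ring closure, 421 steps: +1.0 kcal/mol, 36%. On a next step of this step's class allow for 3 points to either side of the class's median: eight of ten or more of its steps lie within that. At the more reliable ωB97M-V/def2-TZVP the median reaction energy for the azide-tetrazole ring closure would be about -5 kcal/mol in place of +1.0 kcal/mol, so over half of the steps counted for it are downhill, not uphill.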